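`[H]/[C-:7]=[N+:5](O)/[C:9](N)=C/C`

C9-C7 forms and C9-N5 breaks in this step: `[H]/[C-:7]=[N+:5](O)/[C:9](N)=C/C>>C/C=[C:9](N)/[CH:7]=[N:5]/O`. The steps of one class all share one pattern of changing bonds between the same elements; in this step a carbon-carbon bond forms and a carbon-nitrogen bond breaks; the members are steps that start from one molecule, taken from a public data set and computed anew. For the class it counts which bonds change and which of them share an atom, nothing else in the molecule; no member has more than 10 non-hydrogen atoms. What do you have at the start? You have one open-chain molecule, with C7, N5 and C9 in a row. C7 stands at the end of that row: it carries one hydrogen and a formal negative charge, and a double bond joins it to N5. And N5? It carries the formal positive charge, a hydroxyl group and the single bond to C9. C9 has an amino group and a double bond to another carbon, and that carbon bears a methyl group. Where does C9 have to go? At the start you find it bonded to N5, and C7, at the other end of the row, is the atom it has to reach. What is new in the product? C9-C7 is the new bond, and C9-N5 is lost. N5 now bears C7 and the hydroxyl group alone, C7 bears C9 beside its hydrogen, and neither atom carries a formal charge. Electronic energies in the gas phase, barriers from the minimum at the reactant end of the path; both levels on geometries from B3LYP-D3(BJ)/def2-SVP. The barrier of this step: 41.6 kcal/mol at M06-2X/def2-TZVP; 41.2 kcal/mol at ωB97M-V/def2-TZVP; the move, -0.4 kcal/mol. That move has a median of -0.4 kcal/mol in its class (155 steps computed alike) and runs from -1.3 kcal/mol to +1.2 kcal/mol in eight of ten: this step lies inside that span. The class's median move is small, -0.4 kcal/mol, so it is the allowance that counts; for a next step computed alike expect the barrier at ωB97M-V/def2-TZVP within 1.6 kcal/mol of its barrier at M06-2X/def2-TZVP plus the class's median: eight of ten or more of the counted steps lay inside. With nothing added this step's barriers at M06-2X/def2-TZVP and at ωB97M-V/def2-TZVP lie 0.4 kcal/mol apart; once the median is added the distance is 0.0 kcal/mol (the sum: 41.2 kcal/mol): within the allowance. This step is itself among the 155 steps counted.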